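The forecaster saw the drawn structures, the list of bonds that change, the method and the medium; it saw no energy, no length and no bond order from the calculation. The reactant `CC1[NH:3][N:1]1[O:5][C:6](N)=O` carries a three-membered ring made of one carbon and the two nitrogens N1 and N3. N3 bears a hydrogen, and N1 bears the oxygen O5, which is joined to the carbonyl carbon C6 of a carbamoyl group. In the product `CC([NH:3][C:6](N)=O)[N:1]=[O:5]` the ring is open. C6 now sits on N3 as part of a urea, and N1 and O5 make up a nitroso group on the former ring carbon. Reading one drawing against the other, N3-C6 forms, C6-O5 breaks and N3-N1 breaks, while N1-O5 rises to a double bond. At the saddle point the reacting atoms N3, N1, O5 and C6 close a ring of four atoms.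

The forecaster reasoned that the nitrogen-nitrogen bond of the small ring should cost little to stretch. It thought that the carbon-oxygen single bond of the carbamoyl group was weak, and that O5 would therefore collapse easily toward the nitroso group. Against this the forecaster argued that a four-membered cyclic arrangement would be tight. It reasoned that the amino group on C6 should temper the positive character of that carbon, and that three bonds would have to reorganise at once. From this balance it expected a barrier of intermediate height. The forecaster pictured the opening of the ring as running ahead of the acyl transfer. It expected a strongly stretched nitrogen-nitrogen bond, and it expected the new bond from N3 to the carbonyl carbon to be still long. The forecaster judged that a step releasing much energy should have a transition state that is not late, and it guessed a central one.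

The geometry of the saddle point comes before the energies. For the new bond, the optimised structure has N3-C6 at 1.69 Å at the transition state; the forecast of 2.10 Å for N3-C6 is 0.41 Å longer than the calculated value. The ring bond starts with N3-N1 at 1.46 Å at the reactant end of the path, and the saddle point shows N3-N1 at 1.51 Å at the transition state. The forecast of 2.00 Å for N3-N1 is 0.49 Å longer than the calculated value. The leaving bond is found with C6-O5 at 1.87 Å.

How far each bond has come is counted in bond orders: charges are IAO charges and bond orders are Wiberg bond orders in the IAO basis, at B3LYP-D3(BJ)/def2-SVP. By this count N3-C6 stands at 54% of its change in bond order at the transition state, and C6-O5 stands at 59% of its change in bond order. For the ring bond, N3-N1 stands at 10% of its change in bond order. The guess that the opening of the ring would run ahead of the acyl transfer does not hold. Over the set, the three forming and breaking bonds have made 41% of their change in bond order on average. On the position of the saddle point along the path, the blind forecast that the transition state would be central holds: the transition state is central.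

The height of the climb remains, and its convention is this: barriers are counted from the minimum at the reactant end of the path; unless something else is named they are given in electronic energy, in the gas phase, at ωB97M-V/def2-TZVP//B3LYP-D3(BJ)/def2-SVP. The calculation finds a barrier of 47.0 kcal/mol in electronic energy above the minimum at the reactant end of the path at M06-2X/def2-TZVP//B3LYP-D3(BJ)/def2-SVP in the gas phase. The reference method yields a barrier of 45.1 kcal/mol in electronic energy above the minimum at the reactant end of the path at ωB97M-V/def2-TZVP//B3LYP-D3(BJ)/def2-SVP in the gas phase. As to this height, the blind forecast of 29.0 kcal/mol for the barrier in electronic energy above the minimum at the reactant end of the path at ωB97M-V/def2-TZVP//B3LYP-D3(BJ)/def2-SVP in the gas phase lies 16.1 kcal/mol under the calculated value.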